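Which bonds have to be made and broken in `C=C[N:3]=[N+:1]=[N-:6].FC[C:8]#[CH:7]>>C=C[n:3]1[n:1][n:6][cH:7][c:8]1CF`? Two have to be made, N3-C8 and N6-C7, and none has to break outright: N3, N1 and N6 stay linked as a chain, and C8 stays linked to C7. N3 carries the vinyl group and C8 the fluoromethyl group. The product holds a five-membered ring. The step drawn here, read from left to right, is a 1,3-dipolar cycloaddition of an azide to an alkyne.

What has to be known next? How high is the saddle point between the two sides, and how far does that figure depend on the level that delivers it? The saddle point and the minima on both sides were optimised at B3LYP-D3(BJ)/def2-SVP, and each of the other three levels is a single point on those geometries. A number needs its convention before it means anything: the level is B3LYP-D3(BJ)/def2-SVP in the gas phase, the energies are given in electronic energy and a barrier is counted from the separated molecules, unless something else is named.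

Start with the differences, level by level. For the first of the single points, in electronic energy in the gas phase, the change from B3LYP-D3(BJ)/def2-SVP to B3LYP/def2-SVP//B3LYP-D3(BJ)/def2-SVP raises the barrier, counted from the separated molecules, by 4.9 kcal/mol. The basis set stays in place for the second, where in electronic energy in the gas phase, the change from B3LYP-D3(BJ)/def2-SVP to ωB97X-D/def2-SVP//B3LYP-D3(BJ)/def2-SVP raises the barrier, counted from the separated molecules, by 4.3 kcal/mol. With a new basis set as well, in electronic energy in the gas phase, the change from B3LYP-D3(BJ)/def2-SVP to M06-2X/6-31G(d)//B3LYP-D3(BJ)/def2-SVP raises the barrier, counted from the separated molecules, by 3.9 kcal/mol.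

Differences say nothing yet about the heights themselves, so a sceptic asks for those too. The geometry's own level places the saddle point at a 12.7 kcal/mol barrier in electronic energy above the separated molecules at B3LYP-D3(BJ)/def2-SVP in the gas phase. Taking the levels in the same order, the calculation arrives at a 17.6 kcal/mol barrier in electronic energy above the separated molecules at B3LYP/def2-SVP//B3LYP-D3(BJ)/def2-SVP in the gas phase. The next level brings a 17.0 kcal/mol barrier in electronic energy above the separated molecules at ωB97X-D/def2-SVP//B3LYP-D3(BJ)/def2-SVP in the gas phase. The remaining one brings a 16.6 kcal/mol barrier in electronic energy above the separated molecules at M06-2X/6-31G(d)//B3LYP-D3(BJ)/def2-SVP in the gas phase.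

One question is still open: how far apart do the two ends of the step lie? The geometry's own level answers with a -74.4 kcal/mol reaction energy in electronic energy between the separate, relaxed molecules of the two sides at B3LYP-D3(BJ)/def2-SVP in the gas phase. The same order of levels then brings a -68.7 kcal/mol reaction energy in electronic energy between the separate, relaxed molecules of the two sides at B3LYP/def2-SVP//B3LYP-D3(BJ)/def2-SVP in the gas phase. After it comes a -80.3 kcal/mol reaction energy in electronic energy between the separate, relaxed molecules of the two sides at ωB97X-D/def2-SVP//B3LYP-D3(BJ)/def2-SVP in the gas phase. The sequence closes with a -79.9 kcal/mol reaction energy in electronic energy between the separate, relaxed molecules of the two sides at M06-2X/6-31G(d)//B3LYP-D3(BJ)/def2-SVP in the gas phase. Outside that comparison, ωB97M-V/def2-TZVP, which benchmarks usually find more accurate, gives this step a barrier of 19.0 kcal/mol and a reaction energy of -73.4 kcal/mol on the same geometries.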